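At the reactant end of the path stands `N#CC/[CH:1]=[CH:3]\[O:2][CH2:8][CH:7]=[CH2:6]`, with every bond as drawn. An ether oxygen, O2, joins two unsaturated arms. On one side it is bonded to C3, which is doubly bonded to C1; C1 in turn carries the methylene group that bears the cyano group. On the other side O2 is bonded to the methylene carbon C8, which is followed by C7 and the terminal methylene carbon C6, these two joined by a double bond. The product is `N#CC[C@@H:1]([CH2:6][CH:7]=[CH2:8])[CH:3]=[O:2]`, an aldehyde in which C1 has become a stereocentre carrying the allyl chain. Reading the two structures against each other gives the list of changes. C1-C6 forms. O2-C8 breaks. C3-O2 rises to a double bond, and so does C8-C7. C1-C3 drops to a single bond, and C7-C6 does the same. The six reacting atoms C1, C3, O2, C8, C7 and C6 make up a ring of six atoms at the transition state, and the optimised structure has the chair shape.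

The drawn structures leave several things open. Where on the path does the energy reach its top, and how high is it? How long are C1-C6 and O2-C8 at that place? Which of the two changes first, or do they move as one? Two conventions are needed for the answers: by bond order is meant the Wiberg bond order in the IAO basis, and what follows is electronic energy at B3LYP-D3(BJ)/def2-SVP in the gas phase wherever nothing else is named, with each barrier counted from the minimum at the reactant end of the path.

The place to look at is the top of the profile, where both ends of the six-atom ring are held by partial bonds. There, 39% into the stretch of the path in which the bonds change, the electronic energy at B3LYP-D3(BJ)/def2-SVP in the gas phase stands at 25.0 kcal/mol above the minimum at the reactant end of the path; C1-C6 is 2.41 Å long (bond order 0.29), O2-C8 is 1.97 Å long (0.40). The climb to this structure comes out as a 25.0 kcal/mol barrier in electronic energy above the minimum at the reactant end of the path at B3LYP-D3(BJ)/def2-SVP in the gas phase. On the same geometries, the second method gives a 30.3 kcal/mol barrier in electronic energy above the minimum at the reactant end of the path at ωB97M-V/def2-TZVP//B3LYP-D3(BJ)/def2-SVP in the gas phase.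

The question of sequence concerns the carbon-oxygen bond that is given up and the carbon-carbon bond that replaces it. According to the computed bond orders, along the path O2-C8 changes before C1-C6.

What remains to inspect is the far end of the stretch, where the allyl chain is attached at C1 and the oxygen belongs to the aldehyde group. The quantities to read there are again the two distances, their bond orders and the energy relative to the starting minimum. In the calculation, 98% into the stretch of the path in which the bonds change, the electronic energy at B3LYP-D3(BJ)/def2-SVP in the gas phase stands at 5.2 kcal/mol below the minimum at the reactant end of the path; C1-C6 is 1.66 Å long (bond order 0.90), O2-C8 is 2.48 Å long (0.03).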